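The bonds to be made and the double bonds to be given up are read from the labelled atoms of `C[C:7]([CH:8]=[CH2:4])=[CH2:1].c1ccc([CH:6]=[S:2])cc1>>C[C:7]1=[CH:8][CH2:4][C@H:6](c2ccccc2)[S:2][CH2:1]1`. The step drawn here, read from left to right, is a hetero-Diels-Alder reaction of a diene with a thiocarbonyl compound. The diene `[CH2:4]=[CH:8][C:7](=[CH2:1])C` is a chain of four carbons in the order C1, C7, C8, C4, with its double bonds at C7-C1 and C4-C8 and a methyl group on the inner carbon C7. Its two ends, C1 and C4, are methylene carbons. The partner `[S:2]=[CH:6]c1ccccc1` carries the carbon-sulfur double bond C6-S2, and C6 bears a phenyl group and one hydrogen. Two bonds form: C4-C6 joins one diene end to the thiocarbonyl carbon, and C1-S2 joins the other diene end to sulfur. C6-S2, C7-C1 and C4-C8 each drop to a single bond, and C8-C7 rises to a double bond. The product `C[C:7]1=[CH:8][CH2:4][C@H:6](c2ccccc2)[S:2][CH2:1]1` is a new six-membered ring holding one sulfur atom. In it, C6 is a stereocentre bearing phenyl and hydrogen, and S2 is bonded to two carbons. Both barriers are electronic energies in the gas phase, counted from the separated molecules, on geometries from B3LYP-D3(BJ)/def2-SVP. This step's barrier is 4.6 kcal/mol at B3LYP-D3(BJ)/def2-SVP and 10.2 kcal/mol at ωB97M-V/def2-TZVP: it moves by +5.6 kcal/mol. In its class, 148 steps computed alike, the same change comes to +6.1 kcal/mol in the median and to between +3.9 kcal/mol and +7.2 kcal/mol in eight of ten: this step lies inside that span. In eight of ten or more of these steps the class's median, added to the barrier at B3LYP-D3(BJ)/def2-SVP, gave the barrier at ωB97M-V/def2-TZVP to within 2.2 kcal/mol: on a next step of the class computed alike allow for that much. Left as it stands, this step's 4.6 kcal/mol at B3LYP-D3(BJ)/def2-SVP lies 5.6 kcal/mol from its barrier at ωB97M-V/def2-TZVP; the median puts the sum at 10.7 kcal/mol, a distance of 0.5 kcal/mol: within the allowance. This step is itself among the 148 steps counted.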